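`C[CH2:7][C:3](=O)CN.[CH2:8]=[CH2:9]`

Notes to self on the ketone plus ethene insertion series. Reading the drawn structures: C3 is a carbonyl carbon, and it carries three things, namely the oxygen, the ethyl group through C7, and one further group that changes from member to member. The partner is always ethene, C8 and C9, both plain methylene ends. The first member written out is `C[CH2:7][C:3](=O)CN.[CH2:8]=[CH2:9]>>C[CH2:7][CH2:8][CH2:9][C:3](=O)CN`.

What all five share: C9-C3 forms, C8-C7 forms and C7-C3 breaks, and the reacting atoms C3, C7, C8 and C9 make a ring of four atoms at the transition state. In the product the two ethene carbons sit between C7 and C3, and C9-C8 drops to a single bond.

What differs is the group on C3, directly attached to a reacting atom. In `C[CH2:7][C:3](=O)CN` the atom bonded to C3 is a saturated carbon bearing an amino group. In `[H]/N=C/C(=O)CC` and `[H]/N=C(\N)C(=O)CC` it is an imine carbon, in the second case with an extra amino group on it. In `[H]/N=N\C(=O)CC` and `C=NC(=O)CC` it is a nitrogen of a double bond, to another nitrogen in one case and to a methylene carbon in the other. That gives three groups by attached atom: saturated carbon, imine carbon, doubly bonded nitrogen.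

How high are the barriers? Convention: barriers are counted from the separate reactants, each as the data set optimised it on its own; unless something else is named they are given in electronic energy, in the gas phase, at B3LYP-D3/TZVP. The energies are the RGD1 data set's own, at B3LYP-D3/TZVP; the set assigned each saddle point to its reaction with a trained classifier and reports no path followed from any of them at a DFT level; bond orders and charges are ours, at B3LYP-D3(BJ)/def2-SVP on the data set's geometries. Going down my list in neighbouring pairs: the barrier in electronic energy at B3LYP-D3/TZVP in the gas phase (above the separate reactants, each as the data set optimised it on its own) for the diazenyl (cis) member, 66.1 kcal/mol, is lower than that for the aminomethyl member, 70.8 kcal/mol. Next pair: the barrier in electronic energy at B3LYP-D3/TZVP in the gas phase (above the separate reactants, each as the data set optimised it on its own) for the iminomethyl (trans) member, 67.7 kcal/mol, is higher than that for the diazenyl (cis) member, 66.1 kcal/mol. The two imine-carbon members side by side: the barrier in electronic energy at B3LYP-D3/TZVP in the gas phase (above the separate reactants, each as the data set optimised it on its own) for the iminomethyl (trans) member, 67.7 kcal/mol, and that for the carbamimidoyl member, 67.0 kcal/mol, are about the same. Then the remaining pair: the barrier in electronic energy at B3LYP-D3/TZVP in the gas phase (above the separate reactants, each as the data set optimised it on its own) for the carbamimidoyl member, 67.0 kcal/mol, is lower than that for the methylideneamino member, 74.8 kcal/mol. The spread comes out as a range of 8.7 kcal/mol between the smallest and the largest value of the barrier in electronic energy at B3LYP-D3/TZVP in the gas phase (above the separate reactants, each as the data set optimised it on its own) in the series.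

Does the reaction energy vary across the members? The calculation has them in rising order of the reaction energy in electronic energy at B3LYP-D3/TZVP in the gas phase (between the molecules of the two sides, each as the data set optimised it on its own): the aminomethyl member, -23.5 kcal/mol, and the methylideneamino member, -23.5 kcal/mol, and the diazenyl (cis) member, -23.3 kcal/mol, and the iminomethyl (trans) member, -23.3 kcal/mol, and the carbamimidoyl member, -23.1 kcal/mol, about the same.

How far has each bond come at the saddle point? A definition is needed here: by bond order is meant the Wiberg bond order in the IAO basis, at B3LYP-D3(BJ)/def2-SVP on the data set's geometries. For the aminomethyl member, C9-C3 stands at 67% of its change in bond order at the transition state of the aminomethyl member, and C8-C7 stands at 27% of its change in bond order. For the methylideneamino member, C9-C3 stands at 66% of its change in bond order at the transition state of the methylideneamino member, and C8-C7 stands at 25% of its change in bond order. On position, the transition state is central in all five members.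

Now the lengths at the saddle point, beginning with the breaking bond, in rising order of the length of C7-C3 at the transition state: the diazenyl (cis) member, 1.89 Å; the aminomethyl member, 1.93 Å, and the carbamimidoyl member, 1.93 Å, and the methylideneamino member, 1.93 Å, about the same; the iminomethyl (trans) member, 1.99 Å. For the forming bond between C8 and C7, the optimised structures have C8-C7 measuring 2.31 Å at the transition state of the aminomethyl member, C8-C7 measuring 2.31 Å at the transition state of the diazenyl (cis) member and C8-C7 measuring 2.41 Å at the transition state of the iminomethyl (trans) member. The other two show C8-C7 measuring 2.34 Å at the transition state of the carbamimidoyl member and C8-C7 measuring 2.30 Å at the transition state of the methylideneamino member.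

Does the C8-C7 distance go along with the barrier here?

Among the five members, in three of the four pairs that differ in both, the lower barrier in electronic energy at B3LYP-D3/TZVP in the gas phase goes with the longer C8-C7 distance at the transition state, in the other one with the shorter; in four further pairs the barrier differs though that distance does not.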